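`Br[c:8]1[cH:4][cH:9]o[cH:7]1.C[C:3](c1ncco1)=[S:1]>>C[C@@:3]1(c2ncco2)[C@@H:7]2O[C@@H:9]([CH:4]=[C:8]2Br)[S:1]1`

`N#C[c:8]1[cH:4][cH:9]o[cH:7]1.C[C:3](c1ncco1)=[S:1]>>C[C@@:3]1(c2ncco2)[C@@H:7]2O[C@@H:9]([CH:4]=[C:8]2C#N)[S:1]1`

Each of the two reactions drawn here, read from left to right, is a hetero-Diels-Alder reaction of a diene with a thiocarbonyl compound.

Common to the bromo member and the cyano member is one partner: a thioketone whose thiocarbonyl carbon C3 carries a methyl group and an oxazole ring, bound through the ring carbon between its oxygen and nitrogen, with S1 as the doubly bonded sulfur. The other partner in each is a furan. Its ring runs from the oxygen through C7, C8, C4 and C9 back to the oxygen, so C7 and C9 are the two carbons bonded to the oxygen, and C7, C8, C4 and C9 make up the diene. In both members two bonds form: C7-C3 and C9-S1. No two atoms joined in the reactants are parted in the products. C3-S1 drops to a single bond, C7-C8 and C4-C9 drop to single bonds, and C8-C4 rises to a double bond.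

The one group that is changed stands on C8: a bromine atom in the bromo member, a cyano group in the cyano member. C8 takes part in neither new bond; it stands directly next to C7, which does. The products are bridged bicycles: a six-membered ring of C3, C7, C8, C4, C9 and S1, spanned between C7 and C9 by the oxygen of the furan, with the bromine atom or the cyano group on the alkene carbon C8.

At 1.0 kcal/mol or less a gap counts as too close to call; the numbers compared are barriers at B3LYP-D3(BJ)/def2-SVP in the gas phase; the geometries come from B3LYP-D3(BJ)/def2-SVP for both kinds of energy, the harmonic frequencies from the same level; a barrier means, for both members, the height above the separated molecules; a free energy here means 298.15 K and an ideal gas at 1 atm for every molecule; two freely moving molecules have become one body at the saddle point, which trades translation and rotation for vibration, and the free energy counts this trade where the electronic energy does not. Each member's transition state is the exo one; the endo paths are not compared here. The barriers in electronic energy are 8.1 kcal/mol for the bromo member and 9.6 kcal/mol for the cyano member; the gap is 1.5 kcal/mol, and the lower barrier is the bromo member's. In free energy one finds a barrier of 23.0 kcal/mol for the bromo member and of 24.4 kcal/mol for the cyano member: the bromo member has the lower barrier, by 1.4 kcal/mol. The change from electronic energy to free energy moves the bromo member's barrier by +14.9 kcal/mol and the cyano member's by +14.8 kcal/mol; with its sign, as the cyano member's barrier less the bromo member's, the gap reads +1.5 kcal/mol and then +1.4 kcal/mol: a move of 0.1 kcal/mol. With 80 pairs of 107 reactions of this class counted, the median size of a barrier's move is 14.8 kcal/mol, that of a gap's move 0.2 kcal/mol; 0.6 kcal/mol or less is the move of eight gaps in ten; the order that is called in electronic energy, in 57 pairs, stands in free energy in 54, is turned round in none and is too close to call in 3; this pair is one of those counted. When a further pair of the class is taken up, carry the gap over from electronic energy to free energy unchanged and allow 0.6 kcal/mol, which covers eight cases of ten; against a gap's 0.2 kcal/mol, a barrier's own median move is 14.8 kcal/mol: twice as much or more; what is counted is what the change of the kind of energy does to a pair's gap, not the error of the harmonic treatment. This pair's gap moves by 0.1 kcal/mol, within the allowance of 0.6 kcal/mol; the bromo member has the lower barrier in electronic energy and in free energy alike: the order holds.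

How often such an estimate holds was counted on some computed cases of the class; for further cases it may hold less often.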